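Which bonds have to be made and broken in `C/[N+:6]([CH2-:1])=[CH:5]/[C:2](C)=[O:4].CO[C:8]#[CH:10]>>CO[C:8]1=[CH:10][C@H:5]([C:2](C)=[O:4])[N:6](C)[CH2:1]1`, and what barrier does this step carry? The step drawn here, read from left to right, is a 1,3-dipolar cycloaddition of an azomethine ylide to an alkyne. C5-C10 and C1-C8 are the two bonds to be made, and the drawing breaks no bond outright: C10-C8 drops from a triple to a double bond, and the double bond between N6 and C5 becomes a single bond. The ylide `[CH2-:1]/[N+:6](C)=[CH:5]\[C:2](C)=[O:4]` has a positive formal charge on N6, which bears a methyl group, and a negative formal charge on its methylene end C1. Its other end, C5, carries one hydrogen and an acetyl group, whose carbonyl carbon is C2 and whose oxygen is O4. The alkyne `[CH:10]#[C:8]OC` is terminal: C10 bears a hydrogen and C8 a methoxy group. The new C5-C10 and C1-C8 bonds close the five-membered ring of `CO[C:8]1=[CH:10][C@H:5]([C:2](C)=[O:4])[N:6](C)[CH2:1]1`, which is uncharged. In it, C8 keeps the methoxy group and C5 is a stereocentre. Geometries from B3LYP-D3(BJ)/def2-SVP; on them electronic energies in the gas phase, barriers from the separated molecules. 9.9 kcal/mol at B3LYP/def2-SVP, 2.7 kcal/mol at B3LYP-D3(BJ)/def2-SVP: this step's barrier moves by -7.2 kcal/mol between the two. That move has a median of -7.8 kcal/mol in its class (49 steps computed alike) and runs from -9.4 kcal/mol to -6.9 kcal/mol in eight of ten: this step lies inside that span. The barrier at B3LYP-D3(BJ)/def2-SVP of a next step computed alike is estimated by its barrier at B3LYP/def2-SVP with the class's median added, give or take 1.6 kcal/mol: in the class itself that held for eight of ten or more of the steps. Left as it stands, this step's 9.9 kcal/mol at B3LYP/def2-SVP lies 7.2 kcal/mol from its barrier at B3LYP-D3(BJ)/def2-SVP; with the median added the sum reads 2.1 kcal/mol and misses by 0.6 kcal/mol: within the allowance. None of the 49 steps counted is this step.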